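`CC(C)/[CH:4]=[S+:9]/[O-:2].C/[CH:7]=[CH:8]\c1ccoc1`

On the board, an isopropyl group sits on C4, next to S9, which carries O2, while a methyl group sits on C7 and a furan ring on C8: `CC(C)/[CH:4]=[S+:9]/[O-:2].C/[CH:7]=[CH:8]\c1ccoc1>>CC(C)[C@@H:4]1[S:9][O:2][C@@H:8](c2ccoc2)[C@H:7]1C`. Two bonds form, C4-C7 and O2-C8, while C4-S9 and C7-C8 each drop to a single bond. The ring that closes has five atoms: C4, S9, O2, C8 and C7.

The step drawn here, read from left to right, is a 1,3-dipolar cycloaddition of a sulfine (a thiocarbonyl oxide) to an alkene.

What would we expect from these structures alone? The forecaster thought an internal, disubstituted alkene would be harder to reach than a terminal one, and it judged the sulfine a sluggish dipole. For the energy of the whole step, the forecaster reasoned that two sigma bonds would replace a carbon-carbon pi bond and a weak carbon-sulfur pi bond. It expected the new carbon-oxygen bond to be strong. It also expected some cost from the weak sulfur-oxygen single bond in the ring and from the conjugation that the furan ring would give up. The forecaster concluded that the step should run clearly downhill.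

Let us fix our convention: unless something else is named, an energy here is an electronic energy at ωB97M-V/def2-TZVP on geometries from B3LYP-D3(BJ)/def2-SVP in the gas phase, and a barrier is counted from the separated molecules. This step's numbers are for its exo transition state, which lies above the endo one. For the saddle point, the calculation gives a barrier in electronic energy above the separated molecules at ωB97M-V/def2-TZVP//B3LYP-D3(BJ)/def2-SVP in the gas phase that comes to 20.4 kcal/mol. On the height of this saddle point, the blind forecast of 17.0 kcal/mol for the barrier in electronic energy above the separated molecules at ωB97M-V/def2-TZVP//B3LYP-D3(BJ)/def2-SVP in the gas phase came out 3.4 kcal/mol too low.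

Now we walk through the kinds of energy. Zero-point energy comes in next, and we have a barrier in electronic energy with zero-point energy above the separated molecules at ωB97M-V/def2-TZVP//B3LYP-D3(BJ)/def2-SVP in the gas phase that comes to 22.0 kcal/mol. Enthalpy brings us to a barrier in enthalpy above the separated molecules at ωB97M-V/def2-TZVP//B3LYP-D3(BJ)/def2-SVP in the gas phase that comes to 21.4 kcal/mol. Free energy in the harmonic treatment gives a barrier in free energy (harmonic, 1 atm) above the separated molecules at ωB97M-V/def2-TZVP//B3LYP-D3(BJ)/def2-SVP in the gas phase that comes to 35.3 kcal/mol.

What about the soft vibrations? The treatment of low modes after Grimme gives each vibration an entropy between that of a harmonic oscillator and that of a free rotor, closer to the rotor the softer the vibration, and it leaves zero-point energy and enthalpy harmonic. With that treatment we arrive at a barrier in free energy (low modes after Grimme, 1 atm) above the separated molecules at ωB97M-V/def2-TZVP//B3LYP-D3(BJ)/def2-SVP in the gas phase that comes to 36.2 kcal/mol.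

The standard state is our next item. The harmonic treatment now gives a barrier in free energy (harmonic, 1 M) above the separated molecules at ωB97M-V/def2-TZVP//B3LYP-D3(BJ)/def2-SVP in the gas phase that comes to 33.4 kcal/mol. The low modes after Grimme then give a barrier in free energy (low modes after Grimme, 1 M) above the separated molecules at ωB97M-V/def2-TZVP//B3LYP-D3(BJ)/def2-SVP in the gas phase that comes to 34.3 kcal/mol.

Now we move the zero to the complex that the two partners form. From there, the calculation has a barrier in electronic energy above the complex of the two partners at ωB97M-V/def2-TZVP//B3LYP-D3(BJ)/def2-SVP in the gas phase that comes to 25.5 kcal/mol. With the low modes after Grimme, we read a barrier in free energy (low modes after Grimme, 1 atm) above the complex of the two partners at ωB97M-V/def2-TZVP//B3LYP-D3(BJ)/def2-SVP in the gas phase that comes to 28.2 kcal/mol.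

How far apart do our two zeros lie? Counted from the complex of the two partners the barrier in electronic energy at B3LYP-D3(BJ)/def2-SVP in the gas phase is 8.6 kcal/mol higher than counted from the separated molecules. One caution: in a basis of this size each partner borrows the other's basis functions once the two are close, which lowers the complex and the transition state by a few kcal/mol against the separated molecules (basis-set superposition).

Now, where does the step lead? We find a reaction energy of -34.2 kcal/mol in electronic energy between the separate, relaxed molecules of the two sides at ωB97M-V/def2-TZVP//B3LYP-D3(BJ)/def2-SVP in the gas phase. The blind forecast of -31.0 kcal/mol for the reaction energy in electronic energy between the separate, relaxed molecules of the two sides at ωB97M-V/def2-TZVP//B3LYP-D3(BJ)/def2-SVP in the gas phase came out 3.2 kcal/mol too high. The path gives a reaction energy of -29.1 kcal/mol in electronic energy between the minima at the two ends of the path at ωB97M-V/def2-TZVP//B3LYP-D3(BJ)/def2-SVP in the gas phase. We also have a reaction energy of -33.3 kcal/mol in electronic energy between the minima at the two ends of the path at B3LYP-D3(BJ)/def2-SVP in the gas phase.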